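`C[C:4](=[CH2:7])[CH2:8][S@@:6](C)=[N:5]S(=O)(=O)c1cccnc1`

I begin with the drawing. S6 carries a methyl group, a double bond to N5, and the allyl arm through C8. N5 bears a sulfonyl group, and that group sits on a pyridine ring. C8 is a methylene joined to C4. C4 carries a methyl group and a double bond to the methylene C7. So C7 is the far end of the allyl arm.

I write the step down: `C[C:4](=[CH2:7])[CH2:8][S@@:6](C)=[N:5]S(=O)(=O)c1cccnc1>>C[C:4]([CH2:7][N:5](S(=O)(=O)c1cccnc1)[S:6]C)=[CH2:8]`. The step drawn here, read from left to right, is a [2,3] rearrangement of an allyl sulfilimine to an N-allyl sulfenamide. I read the changes off the two sides. C7-N5 forms. C8-S6 breaks. C4-C8 rises to a double bond. C7-C4 drops to a single bond. S6 keeps its methyl group and ends with a single bond to N5.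

Now what one would expect from these structures. The forecaster reasoned that the electrons would shift around one closed cycle, so the path should run in a single stage. The forecaster expected the sulfonyl group to make N5 less nucleophilic, and that should push the barrier up somewhat. The forecaster expected the product to be quite stable. It reasoned that the C8-S6 bond would be weak and would go readily. The forecaster thought the new C7-N5 bond would form more reluctantly, so C8-S6 should change before C7-N5. The forecaster expected the step to give off energy, so the transition state should sit midway.

Now I follow the path. What follows is electronic energy at B3LYP-D3(BJ)/def2-SVP in the gas phase, with each barrier counted from the minimum at the reactant end of the path, wherever nothing else is named. By bond order is meant the Wiberg bond order in the IAO basis, by charge the IAO charge. I keep my eye on C7-N5 and C8-S6. Once 25% of the stretch of the path in which the bonds change lies behind, the electronic energy at B3LYP-D3(BJ)/def2-SVP in the gas phase has come to 6.4 kcal/mol above the minimum at the reactant end of the path; C7-N5 measures 2.58 Å (bond order 0.10), C8-S6 measures 2.16 Å (0.60).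

Where does the transition state lie? 45% of the stretch of the path in which the bonds change lies before the transition state. The blind forecast that the transition state would be central does not hold: at the transition state the two forming and breaking bonds stand, on average, at 38% of their change in bond order; under 40% counts as early and over 60% as late, so it is early; the per cent of the stretch measures something else, the place on the way.

How high is the transition state? The calculation gives a 20.1 kcal/mol barrier at ωB97M-V/def2-TZVP//B3LYP-D3(BJ)/def2-SVP in the gas phase, in electronic energy, above the minimum at the reactant end of the path. Beside it stands an 8.6 kcal/mol barrier at B3LYP-D3(BJ)/def2-SVP in the gas phase, in electronic energy, above the minimum at the reactant end of the path. The blind forecast of 22.0 kcal/mol for the barrier in electronic energy above the minimum at the reactant end of the path at B3LYP-D3(BJ)/def2-SVP in the gas phase proved 13.4 kcal/mol too high.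

Now the two bonds. Do they change together or one after the other? The blind forecast that C8-S6 would change before C7-N5 along the path holds: along the path C7-N5 lags behind C8-S6. Bond by bond, C8-S6 reaches half of its change at 43% of the stretch of the path in which the bonds change, and C7-N5 reaches half of its change at 67% of that stretch. As for the shape of the profile, the blind forecast that the path would run in one stage holds: the path has a single stage.

I look at C7-N5 and C8-S6 once more. Once 76% of the stretch of the path in which the bonds change lies behind, the electronic energy at B3LYP-D3(BJ)/def2-SVP in the gas phase has come to 2.5 kcal/mol above the minimum at the reactant end of the path; C7-N5 measures 1.93 Å (bond order 0.61), C8-S6 measures 2.70 Å (0.13). At 76% of that stretch the path is not yet at its end: the energy there lies 28.9 kcal/mol above the minimum at the product end of the path. The step comes to a -26.4 kcal/mol reaction energy at B3LYP-D3(BJ)/def2-SVP in the gas phase, in electronic energy, between the minima at the two ends of the path. The def2-SVP basis is too small for the bonds of oxidised sulfur. On the same geometries the more reliable ωB97M-V/def2-TZVP gives this step a reaction energy of -16.3 kcal/mol.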